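`COC(=O)C[C@:4]12O[C@H:5]([CH:6]=[CH:7]1)[C:1](C(F)(F)F)=[C:8]2C(F)(F)F>>COC(=O)C[c:4]1o[cH:5][c:1](C(F)(F)F)[c:8]1C(F)(F)F.[CH:7]#[CH:6]`

`Fc1cccc([C@:4]23O[C@H:5]([CH:6]=[CH:7]2)[C:1](C(F)(F)F)=[C:8]3C(F)(F)F)c1>>Fc1cccc(-[c:4]2o[cH:5][c:1](C(F)(F)F)[c:8]2C(F)(F)F)c1.[CH:7]#[CH:6]`

Each of the two reactions drawn here, read from left to right, is a retro-Diels-Alder loss of an alkyne from a 7-oxanorbornadiene to a furan.

The single change between the two structures is the group on C4. The (methoxycarbonyl)methyl member has a methylene carbon there, and that carbon carries a methyl ester. The 3-fluorophenyl member has a benzene ring bonded straight to C4, with its fluorine meta to that bond. Everything else in the two starting molecules is the same. Each is a bridged bicycle with C4 and C5 as the bridgeheads. Three bridges join them: the oxygen alone, the alkene carbons C6 and C7, and the alkene carbons C1 and C8. C7 and C8 are bonded to C4, while C6 and C1 are bonded to C5. C1 and C8 each carry a trifluoromethyl group, and C5 carries a hydrogen.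

In both members two bonds break, C4-C7 and C5-C6, and no new bond forms between atoms that were apart. C4-C8 and C1-C5 rise to double bonds, C8-C1 drops to a single bond, and C6-C7 rises to a triple bond. The changed group sits directly on an atom that loses a bond, and it stays on C4 throughout. Each reaction gives two products. One is acetylene, built from C6 and C7, and it is the same molecule from both members. The other is a furan, a five-membered ring. Its ring atoms are the oxygen, C4, C8, C1 and C5, with the varied group on C4 and the trifluoromethyl groups on C8 and C1.

The numbers compared are electronic energies at B3LYP-D3(BJ)/def2-SVP; two barriers that lie 1.0 kcal/mol or less apart count as too close to call; for either member a barrier is the height above the reactant at its lowest located minimum; one set of geometries, from the gas phase, serves both media.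

For the (methoxycarbonyl)methyl member the barrier in the gas phase is 36.2 kcal/mol, for the 3-fluorophenyl member it is 34.0 kcal/mol, a gap of 2.2 kcal/mol with the 3-fluorophenyl member as the lower.

In a conductor-like polarizable continuum model of toluene one finds a barrier of 36.1 kcal/mol for the (methoxycarbonyl)methyl member and of 34.1 kcal/mol for the 3-fluorophenyl member; between the two lies a gap of 2.0 kcal/mol, the 3-fluorophenyl member being the lower.

From the gas phase to the conductor-like model of toluene the (methoxycarbonyl)methyl member's barrier moves by -0.1 kcal/mol and the 3-fluorophenyl member's by +0.1 kcal/mol; with its sign, as the 3-fluorophenyl member's barrier less the (methoxycarbonyl)methyl member's, the gap reads -2.2 kcal/mol and then -2.0 kcal/mol: a move of 0.2 kcal/mol.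

With 202 pairs of 157 reactions of this class counted, a barrier's move has a median size of 0.1 kcal/mol, a gap's move one of 0.1 kcal/mol, and eight of ten gaps move by no more than 0.2 kcal/mol; where the gap is called in the gas phase, in 95 pairs, the order holds in the conductor-like model of toluene in 93, turns in none and is too close to call in 2; the count takes in this pair too.

Where a further pair of the class comes in, the gap in the gas phase stands for the gap in the conductor-like model of toluene, give or take 0.2 kcal/mol in eight cases of ten; a barrier's own median move, 0.1 kcal/mol, does not exceed a gap's 0.1 kcal/mol; these numbers are on the change of medium alone, not on how true the continuum model is.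

Worked on this pair: a move of 0.2 kcal/mol, within the allowance of 0.2 kcal/mol; the order of the two holds, with the 3-fluorophenyl member the lower in the gas phase as in the conductor-like model of toluene.

How often such an estimate holds was counted on some computed cases of the class; for further cases it may hold less often.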